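Look at the two molecules on the board before you think about any energy. The first is `C1C[C:7](=[CH2:9])[C:5]1=[CH2:2]`, a four-membered ring whose neighbouring carbons C5 and C7 each carry an exocyclic methylene, C2 on C5 and C9 on C7. Those two methylene ends are bare: each has two hydrogens and no other group. C5 and C7 are bonded to each other, and the two remaining ring carbons carry hydrogens only. The second is `C1CC([CH:8]=[O:1])C1`, an aldehyde. What sits on its reacting atoms? C8 has one hydrogen and a cyclobutyl group, and O1 has nothing beyond its double bond to C8.

Now let them react. The reaction as drawn is `C1C[C:7](=[CH2:9])[C:5]1=[CH2:2].C1CC([CH:8]=[O:1])C1>>C1CC([C@@H:8]2[CH2:2][C:5]3=[C:7](CC3)[CH2:9][O:1]2)C1`. Read it atom by atom: C2-C8 forms and C9-O1 forms, and a ring of six atoms closes through C8, C2, C5, C7, C9 and O1. One definition to carry along: by bond order is meant the Wiberg bond order in the IAO basis, at B3LYP-D3(BJ)/def2-SVP. In the drawn product C5-C7 rises to a double bond, while C2-C5, C7-C9 and C8-O1 each drop to a single bond.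

Where, then, is the fork? You will find it in no bond: both paths start from the same two molecules and make the same two bonds. They differ in the shape of the transition state, exo or endo. The exo path leads to `C1CC([C@@H:8]2[CH2:2][C:5]3=[C:7](CC3)[CH2:9][O:1]2)C1` and the endo path to `C1CC([C@H:8]2[CH2:2][C:5]3=[C:7](CC3)[CH2:9][O:1]2)C1`. Compare the two drawings and you find one difference, the configuration at C8, the carbon that carries the cyclobutyl group. These are mirror images, and the hand drawn is arbitrary: each path gives both.

What would you expect from the structures alone? The forecaster reasoned that a cyclobutyl group would offer no pi system to help the endo approach. It reasoned that only repulsion and weak dispersive attraction would remain between the cyclobutyl hydrogens and the diene. The forecaster argued that hydrogens on the four-membered ring of the diene would tip the balance against the endo arrangement. Dispersion was thought to offset part of this. The forecaster expected that the exo transition state would lie below the endo one and that the size of the gap would reflect the penalty for placing the cyclobutyl group over the diene.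

For the energies that come now, unless the sentence names something else, read every energy as electronic energy at ωB97M-V/def2-TZVP on geometries from B3LYP-D3(BJ)/def2-SVP in the gas phase and every barrier as measured from the separated molecules. Take the order of the two barriers to begin with. The blind forecast that the exo path would have the lower barrier does not hold: the barrier in electronic energy above the separated molecules at ωB97M-V/def2-TZVP//B3LYP-D3(BJ)/def2-SVP in the gas phase on the exo path, 26.1 kcal/mol, is higher than that on the endo path, 24.9 kcal/mol. Next, the size of the gap: the blind forecast of 1.0 kcal/mol for the gap by which the exo path would lie below the other, both barriers taken in electronic energy above the separated molecules at ωB97M-V/def2-TZVP//B3LYP-D3(BJ)/def2-SVP in the gas phase, came out 2.2 kcal/mol too large.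

Set the two transition states side by side. The calculation finds that the barrier in electronic energy above the separated molecules at ωB97M-V/def2-TZVP//B3LYP-D3(BJ)/def2-SVP in the gas phase of the exo path lies 1.2 kcal/mol above that of the endo path. The endo path is favoured over the exo path, of the paths computed.

Where on the way do the saddle points sit? The transition state is central in both paths. And how far have the forming bonds come there? The two paths are about the same in the mean share of their change in bond order that the two forming bonds have made, the share of its change in bond order that C2-C8 has made, the share of its change in bond order that C9-O1 has made and the synchronicity, all at the transition state.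

Now the product side of each path. Here the reaction energy in electronic energy between the separate, relaxed molecules of the two sides at ωB97M-V/def2-TZVP//B3LYP-D3(BJ)/def2-SVP in the gas phase on the endo path, -24.1 kcal/mol, and that on the exo path, -24.1 kcal/mol, are about the same.

What remains is the pair of barriers from the method that built the geometries. The barrier in electronic energy above the separated molecules at B3LYP-D3(BJ)/def2-SVP in the gas phase on the endo path, 19.6 kcal/mol, is lower than that on the exo path, 20.9 kcal/mol.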